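`[Cl:6][C:7][Cl:8].CC(C)(c1cccc(F)c1)[C:2]#[CH:9]`

C9 is the terminal carbon of a triple bond and carries one hydrogen. C2 is the other carbon of that triple bond, and its neighbour is a quaternary carbon with two methyl groups and a phenyl ring that bears one fluorine. C7 carries Cl6 and Cl8 and nothing else. The step as drawn is `[Cl:6][C:7][Cl:8].CC(C)(c1cccc(F)c1)[C:2]#[CH:9]>>CC(C)(c1cccc(F)c1)[C:2]1=[CH:9][C@@:7]1([Cl:6])[Cl:8]`.

As drawn, from left to right, this step is an addition of a singlet carbene to an alkyne (a cyclopropene forms).

Two bonds form, C7-C9 and C7-C2. C9-C2 is drawn triple on the left and double on the right, and C7 keeps both chlorine atoms.

From these structures the carbene should seek the triple bond with its empty p orbital. Its filled lone pair should give back into the pi-star orbital. The forecaster thought that C2 would bear partial positive charge better than C9. It concluded that the tertiary group on C2 would still push the carbene away from that end. The forecaster expected C7-C9 to form ahead of C7-C2.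

The forecaster pictured the second bond closing once the first was committed. It expected one stage through one transition state, with no intermediate. The forecaster reasoned that the addition would release energy. It expected an early transition state with long forming bonds and a triple bond only slightly perturbed. The forecaster thought that a triple bond would react less readily than a double bond. It reasoned that the two chlorine atoms would dampen the electrophilicity of C7. It expected a real barrier above the complex of the two partners.

The path can now be followed from the reactant end. For the numbers that follow, the level is B3LYP-D3(BJ)/def2-SVP in the gas phase and the energies are given in electronic energy, unless something else is named; a barrier is counted from the complex of the two partners. Alongside that, by bond order is meant the Wiberg bond order in the IAO basis, by charge the IAO charge.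

The atoms to watch are C7, C9 and C2. In the calculation, at 25% of the stretch of the path in which the bonds change the electronic energy at B3LYP-D3(BJ)/def2-SVP in the gas phase is 3.1 kcal/mol above the complex of the two partners, with C7-C9 at 2.71 Å (bond order 0.17), C7-C2 at 2.34 Å (0.16).

Where does the transition state lie? The transition state comes at 35% of the stretch of the path in which the bonds change. The blind forecast that the transition state would be early holds: judged by how far the bond changes have come at the transition state, 25% on average (under 40% early, over 60% late), the transition state is early; the per cent of the stretch says where it lies on the way, which is another measure.

How many stages does the path have? The blind forecast that the path would run in one stage holds: the path runs in one stage.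

How high is the climb? The calculation gives a barrier in electronic energy above the complex of the two partners at ωB97M-V/def2-TZVP//B3LYP-D3(BJ)/def2-SVP in the gas phase that comes to 7.0 kcal/mol. The path's own profile has a barrier in electronic energy above the complex of the two partners at B3LYP-D3(BJ)/def2-SVP in the gas phase that comes to 3.5 kcal/mol. The blind forecast of 9.0 kcal/mol for the barrier in electronic energy above the complex of the two partners at B3LYP-D3(BJ)/def2-SVP in the gas phase lies 5.5 kcal/mol over the calculated value.

On the sequence of C7-C9 and C7-C2, the blind forecast that C7-C9 would change before C7-C2 along the path has the numbers leaning against it: apart from nearly equal bond orders early on, they put C7-C2 ahead, though not by enough on every measure for a firm call.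

Turning to C7 again, at 99% of the stretch of the path in which the bonds change the electronic energy at B3LYP-D3(BJ)/def2-SVP in the gas phase is 50.3 kcal/mol below the complex of the two partners, with C7-C9 at 1.67 Å (bond order 0.91), C7-C2 at 1.45 Å (1.01). At 99% of that stretch the path is not yet at its end: the energy there lies 17.3 kcal/mol above the minimum at the product end of the path. The calculation finds a -67.6 kcal/mol reaction energy in electronic energy between the minima at the two ends of the path at B3LYP-D3(BJ)/def2-SVP in the gas phase.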